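`Cl[C:9]1=[CH:5][C@H:3](c2ccccc2)[N:4]=[N:7][CH2:2]1>>Cl[C:9](/[CH:5]=[CH:3]\c1ccccc1)=[CH2:2].[N:4]#[N:7]`

`O=C[C:9]1=[CH:5][C@H:3](c2ccccc2)[N:4]=[N:7][CH2:2]1>>O=C[C:9](/[CH:5]=[CH:3]\c1ccccc1)=[CH2:2].[N:4]#[N:7]`

The two reactions drawn here belong to one class: read from left to right, each is a retro-Diels-Alder loss of dinitrogen from a 3,6-dihydropyridazine to a diene.

The one change between the two structures: the chloro member has a chlorine atom on C9, and the formyl member has a formyl group on that same carbon. Each reactant is a six-membered ring of four carbons and two adjacent nitrogens. Going round the ring: C2 is a methylene carbon bonded to N7, N7 is double-bonded to N4, and N4 is bonded to C3. C3 is a stereocentre carrying a phenyl ring and a hydrogen, and it is bonded to C5. C5 is double-bonded to C9, and C9 is bonded to C2.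

For both members, C3-N4 and C2-N7 break, and no new pair of atoms becomes bonded. N7-N4 rises to a triple bond, C3-C5 and C9-C2 each rise to a double bond, and C5-C9 drops to a single bond. The varied group sits on C9, which keeps all its neighbours. C9 is an end of C5-C9 and of C9-C2, and it stands right next to C2, the atom that loses its bond to N7.

The products are dinitrogen, made of N4 and N7, and an open-chain diene. C2 is now a terminal methylene on C9, C9 still carries the chlorine or the formyl group, and the phenyl ring stays on C3.

Both members' barriers are counted from the reactant at its lowest located minimum; electronic energy and the level B3LYP-D3(BJ)/def2-SVP hold for every barrier here; both media are asked on one set of geometries, optimised in the gas phase; a gap is called only where it is larger than 1.0 kcal/mol.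

The chloro member comes to a barrier of 9.5 kcal/mol in the gas phase, the formyl member to one of 7.0 kcal/mol: the formyl member has the lower one, by 2.5 kcal/mol.

In a conductor-like polarizable continuum model of toluene one finds a barrier of 10.6 kcal/mol for the chloro member and of 8.2 kcal/mol for the formyl member; the gap is 2.4 kcal/mol, and the lower barrier is the formyl member's.

With the change of medium the chloro member's barrier moves by +1.1 kcal/mol and the formyl member's by +1.2 kcal/mol; the gap between the two, counted as the formyl member's barrier less the chloro member's, changes from -2.5 kcal/mol to -2.4 kcal/mol, by 0.1 kcal/mol.

With 315 pairs of 253 reactions of this class counted, a gap moves by 0.2 kcal/mol in the median where a barrier moves by 1.1 kcal/mol (sizes alone), and by 0.4 kcal/mol or less in eight pairs of ten; where the gap is called in the gas phase, in 144 pairs, the order holds in the conductor-like model of toluene in 127, turns in none and is too close to call in 17; this pair is one of those counted.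

For a further pair of this class, the gap in the gas phase stands for the gap in the conductor-like model of toluene, give or take 0.4 kcal/mol in eight cases of ten; against a gap's 0.2 kcal/mol, a barrier's own median move is 1.1 kcal/mol: twice as much or more; what is counted is how the change of medium carries through a pair, not the error of the continuum model.

Here the gap moves by 0.1 kcal/mol and so lies within the 0.4 kcal/mol that eight of ten keep; the formyl member has the lower barrier in the gas phase and in the conductor-like model of toluene alike: the order holds.

How often such an estimate holds was counted on some computed cases of the class; for further cases it may hold less often.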